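Start with what has to be made and broken in `C=C[C:1]#[N+:4][O-:7].COC[CH:2]=[CH2:5]>>C=C[C:1]1=[N:4][O:7][CH2:5][C@@H:2]1COC`: C1-C2 and O7-C5 are the two new bonds, C1-N4 drops from triple to double, and C2-C5 drops to a single bond. I read the left side as two small, plain building blocks. The nitrile oxide `C=C[C:1]#[N+:4][O-:7]` has a vinyl group on C1, and C1 is triply bonded to N4; N4 bears the formal plus charge, and O7, at the end of the chain, bears the formal minus charge. The other reactant, `[CH2:5]=[CH:2]COC`, is methyl allyl ether, and its alkene carbons are C2 and C5. C5 is the bare methylene end, and C2 carries the methoxymethyl side chain.

The chain of C1, N4 and O7 has two ends, and the alkene has two carbons, so each end takes one carbon. The drawing says which goes where: C1 bonds to C2, the carbon with the side chain, and O7 bonds to the methylene end, C5. The ring carbon beside oxygen is therefore a plain methylene, and the side chain stands next to C1.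

That gives the product `C=C[C:1]1=[N:4][O:7][CH2:5][C@@H:2]1COC`, with a five-membered ring of C1, N4, O7, C5 and C2. C1 keeps a double bond to N4 and still carries the vinyl group, whose own double bond is drawn the same on both sides of the arrow. The formal charges on N4 and O7 are gone from the drawing. C2 now carries four different groups, so a stereocentre appears there, and the product is drawn with one configuration at that carbon. Nothing leaves: every atom of both reactants is in the product, and the methoxymethyl side chain comes along as it was. Both new bonds are made in the same step, and at its saddle point the reacting atoms form a ring of five atoms.

Each number in a solvent rests on single points at the gas-phase geometries, in electronic energy at B3LYP-D3(BJ)/def2-SVP, and is set against the gas phase; the barrier is counted from the complex of the two partners; up to 0.5 kcal/mol counts as about the same. The calculation gives this ring closure a barrier of 17.4 kcal/mol in the gas phase. In acetonitrile the conductor-like model raises the barrier by 0.3 kcal/mol and SMD raises it by 0.3 kcal/mol: both count as about the same as in the gas phase. In toluene the conductor-like model raises the barrier by 0.2 kcal/mol and SMD raises it by 0.5 kcal/mol: both count as about the same as in the gas phase. Between the two solvents in the conductor-like model the barrier differs by 0.1 kcal/mol, which counts as about the same. By charge is meant the IAO charge. As drawn, the labelled atoms are C1, N4 and O7 of the nitrile oxide and C2 and C5 of the alkene; at them C1-C2 and O7-C5 form, C1-N4 drops from triple to double, and C2-C5 drops to a single bond. The labelled atoms bear 0.14 e less charge, whatever its sign, at the transition state than at the reactant end of the path. Of every 100 steps computed alike whose labelled atoms bear over 0.10 e less charge, signs aside, at the transition state, acetonitrile in the conductor-like model lowers the barrier in 31, leaves it about the same in 35 and raises it in 34: this step is one of the 35 with about the same barrier; in SMD acetonitrile leaves this step's barrier about the same.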